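`O=S(=O)(c1ccccc1)[CH:1]=[N+:4]=[N-:3].C[C:5]#[CH:6]>>C[C:5]1=[CH:6][C@@H:1](S(=O)(=O)c2ccccc2)[N:4]=[N:3]1`

`O=S(=O)(c1ccccc1)[CH:1]=[N+:4]=[N-:3].CS[C:5]#[CH:6]>>CS[C:5]1=[CH:6][C@@H:1](S(=O)(=O)c2ccccc2)[N:4]=[N:3]1`

Each of the two reactions drawn here, read from left to right, is a 1,3-dipolar cycloaddition of a diazo compound to an alkyne.

One change separates the two drawings: the methyl member has a methyl group on C5, and the methylthio member has a methylthio group there, attached to C5 through its sulfur. Everything else is the same in both. The diazo compound is phenylsulfonyl diazomethane. Its C1 carries one hydrogen and the phenylsulfonyl group, N4 is the central nitrogen with the formal positive charge, and N3 is the terminal nitrogen with the formal negative charge. The alkyne is propyne in the methyl member and methyl ethynyl sulfide in the methylthio member. In both, C6 is the terminal alkyne carbon and carries one hydrogen.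

Two bonds form: C1-C6 and N3-C5. Nothing breaks outright in the drawing. C1-N4 drops to a single bond. C6-C5, a triple bond in the alkyne, drops to a double bond. Note for later: the changed group sits directly on C5, a reacting atom that gains a bond to N3.

Each product is a neutral five-membered ring of C1, C6, C5, N3 and N4, with double bonds between C5 and C6 and between N3 and N4. C1 is the ring's saturated carbon, a stereocentre that keeps its hydrogen and the phenylsulfonyl group.

For either member a barrier is the height above the separated molecules; electronic energy and the gas phase apply to every barrier here; the energies at both levels rest on the geometries optimised at B3LYP-D3(BJ)/def2-SVP; two barriers that lie 1.0 kcal/mol or less apart count as too close to call.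

At B3LYP-D3(BJ)/def2-SVP the barrier is 12.3 kcal/mol for the methyl member and 8.2 kcal/mol for the methylthio member; the methylthio member's is the lower by 4.1 kcal/mol.

At ωB97M-V/def2-TZVP the calculation gives 18.4 kcal/mol for the methyl member and 14.6 kcal/mol for the methylthio member; the gap is 3.8 kcal/mol, and the lower barrier is the methylthio member's.

The barriers move by +6.1 kcal/mol for the methyl member and by +6.4 kcal/mol for the methylthio member between B3LYP-D3(BJ)/def2-SVP and ωB97M-V/def2-TZVP; taken as the methylthio member's barrier less the methyl member's, the gap is -4.1 kcal/mol at B3LYP-D3(BJ)/def2-SVP and -3.8 kcal/mol at ωB97M-V/def2-TZVP, a move of 0.3 kcal/mol.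

Across 327 counted pairs of 313 reactions in this class, a gap moves by 0.4 kcal/mol in the median where a barrier moves by 3.5 kcal/mol (sizes alone), and by 1.1 kcal/mol or less in eight pairs of ten; 226 of the pairs have a gap that is called at B3LYP-D3(BJ)/def2-SVP: at ωB97M-V/def2-TZVP the order is kept in 209 of these, turned round in 4 and too close to call in 13; this pair is one of those counted.

For a further pair of this class, take the gap at B3LYP-D3(BJ)/def2-SVP as the estimate of the gap at ωB97M-V/def2-TZVP, usually to within 1.1 kcal/mol; a single barrier is another matter: its median move, 3.5 kcal/mol, is at least twice the gap's, 0.4 kcal/mol; these numbers leave aside how near either level comes to the truth.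

This pair's own move of the gap, 0.3 kcal/mol, lies within the 1.1 kcal/mol that covers eight cases of ten; and the order stands: the lower barrier is the methylthio member's at B3LYP-D3(BJ)/def2-SVP and at ωB97M-V/def2-TZVP.

How often such an estimate holds was counted on some computed cases of the class; for further cases it may hold less often.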